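All the forecaster had to go on was the drawn structures, the bonds that change, and the method to be used; no length, no energy and no bond order was in view. The drawing is `[O:6]=[CH2:2].N[NH:4][CH2:8][CH3:3]>>[OH:6][CH2:2][CH3:3].N[N:4]=[CH2:8]`. To fix the names, partner A is `[CH3:3][CH2:8][NH:4]N`, which bears C3, N4, H4 and C8, and partner B is `[CH2:2]=[O:6]`, which bears C2 and O6. As drawn, the methyl carbon C3 is handed over: C3-C8 breaks and C2-C3 forms. The hydrogen on nitrogen goes across as well: H4-N4 breaks and O6-H4 forms. What remains are an alcohol, `CCO`, and `C=NN`. The reacting atoms close a ring of six atoms at the transition state.

The forecaster reasoned that a saturated carbon is a poor bridge between two centres. It pictured the methyl group passing through a flattened, five-coordinate arrangement, and it thought that both partial bonds to C3 would be long and weak there. Such a transfer should cost much more than the matching hydrogen transfer. The forecaster thought the nitrogen lone pairs and the unsubstituted carbonyl partner would help, but it expected the barrier to stay very high all the same. The forecaster judged the exchange of bonds to be roughly balanced in energy, so it expected a transition state near the middle of the path. The hydrogen should then lie roughly midway between nitrogen and oxygen.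

Now to the optimised saddle point, starting with the carbon-carbon bond that is given up. It starts from a C3-C8 distance of 1.53 Å at the reactant end of the path, and the saddle point shows a C3-C8 distance of 2.32 Å at the transition state. The forecast of 2.15 Å for C3-C8 was 0.17 Å too short. The new carbon-carbon contact on the other side of the methyl group appears as a C2-C3 distance of 2.14 Å.

The hydrogen is the next thing to look at. The calculation finds an H4-N4 distance of 1.02 Å at the reactant end of the path and then an H4-N4 distance of 1.09 Å at the transition state. On this bond to hydrogen, the forecast of 1.30 Å for H4-N4 was 0.21 Å too long. Across the ring the structure has an O6-H4 distance of 1.44 Å.

How far has each bond come? A word on definitions: the charges are IAO charges and the bond orders are of Wiberg's kind, in the IAO basis, at B3LYP-D3(BJ)/def2-SVP. For the two bonds at the methyl carbon, C3-C8 has made 67% of its change in bond order at the transition state, and C2-C3 has made 48% of its change in bond order. For the two bonds at the hydrogen, H4-N4 has made 30% of its change in bond order, and O6-H4 has made 27% of its change in bond order. Over the set, the four forming and breaking bonds have made 43% of their change in bond order on average. As to where the saddle point lies on the path, the blind forecast that the transition state would be central holds: the transition state is central.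

That leaves the height of the climb. For the energies, what follows is electronic energy at ωB97M-V/def2-TZVP on geometries from B3LYP-D3(BJ)/def2-SVP in the gas phase wherever nothing else is named, with each barrier counted from the complex of the two partners. Computed this way, the step has a 68.2 kcal/mol barrier in electronic energy above the complex of the two partners at ωB97M-V/def2-TZVP//B3LYP-D3(BJ)/def2-SVP in the gas phase. The blind forecast of 62.0 kcal/mol for the barrier in electronic energy above the complex of the two partners at ωB97M-V/def2-TZVP//B3LYP-D3(BJ)/def2-SVP in the gas phase was 6.2 kcal/mol too low.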